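Let us begin with what the forecaster could see, and what not. The forecaster could see the two structures, the bonds that change, the level, the medium and the questions put. It could see no number of the calculation.

Here is the drawing on the board: `Fc1cc(F)cc([C:8]2=[CH:4][CH:5]=[CH:9][CH2:6][S:7]2)c1>>Fc1cc(F)cc([C:8](/[CH:4]=[CH:5]\[CH:9]=[CH2:6])=[S:7])c1`. Let us walk around the ring on the left. It has six atoms: S7, C8, C4, C5, C9 and C6. S7 is bonded to C8 and to C6. C8 carries the difluorophenyl group, with both fluorines meta to the point of attachment, and it is double-bonded to C4. C5 is double-bonded to C9, and C6 is the saturated ring carbon with its two hydrogens. On the right the same atoms stand in an open chain. C8 keeps the aryl group and is double-bonded to S7, C4 and C5 share the middle double bond, and C6 is a methylene end double-bonded to C9. Nothing is added and nothing is lost.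

The step drawn here, read from left to right, is a six-electron ring opening of a 2H-thiopyran, in which the bond from sulfur to the saturated ring carbon breaks, to an open-chain thiocarbonyl compound with a cis middle double bond.

In the drawing S7-C6 breaks. S7-C8 rises to a double bond, C4-C8 drops to a single bond, C5-C4 rises to a double bond, C9-C5 drops to a single bond and C6-C9 rises to a double bond.

What should that cost, and how should the saddle point look? The forecaster reasoned that the carbon-sulfur bond would be long and soft. It expected the new thiocarbonyl to be conjugated with the aryl group as it developed. The forecaster judged that both points would ease the opening. It guessed a figure for the free energy barrier on that footing. The forecaster expected S7-C6 to be clearly stretched at the transition state, since sulfur bonds should be long and the thiocarbonyl should need a wide separation before it forms. It guessed a length for that bond as well. The forecaster concluded that the transition state would stand about midway along the coordinate.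

Now the calculation takes over, and it needs its convention on the board. The setting, unless another is named: free energy (low modes after Grimme, 1 M), ωB97M-V/def2-TZVP//B3LYP-D3(BJ)/def2-SVP, the gas phase, with a barrier measured from the reactant at its lowest located minimum.

Let us take the two ends of the step. Between ring and open chain the calculation puts a reaction energy of 19.4 kcal/mol at ωB97M-V/def2-TZVP//B3LYP-D3(BJ)/def2-SVP in the gas phase, in free energy (low modes after Grimme, 1 M), between the reactant and the product, each at its lowest located minimum. The saddle point of the step shows a single imaginary frequency of 278i cm-1. How high is that saddle point? The climb comes out as a barrier of 33.1 kcal/mol at ωB97M-V/def2-TZVP//B3LYP-D3(BJ)/def2-SVP in the gas phase, in free energy (low modes after Grimme, 1 M), above the reactant at its lowest located minimum. The blind forecast of 27.0 kcal/mol for the barrier in free energy (low modes after Grimme, 1 M) above the reactant at its lowest located minimum at ωB97M-V/def2-TZVP//B3LYP-D3(BJ)/def2-SVP in the gas phase turned out 6.1 kcal/mol too low.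

Next comes the geometry of the breaking bond. How far apart are sulfur and carbon when the system crosses over? The optimised structures have S7-C6 at 1.83 Å at the reactant end of the path and S7-C6 at 2.61 Å at the transition state. The forecast of 2.45 Å for S7-C6 turned out 0.16 Å too short.

Then we look at the electrons. The bond orders are of Wiberg's kind, in the IAO basis and the charges are IAO charges, at B3LYP-D3(BJ)/def2-SVP. Along the path the bonds change in one stage. At the sulfur end of the breaking bond we set 0.16 e on S7 at the reactant end of the path beside -0.04 e on S7 at the transition state. For the carbon end the pair is -0.32 e on C6 at the reactant end of the path and -0.20 e on C6 at the transition state.

Now we go around the saddle point bond by bond. The breaking bond appears as S7-C6 with a bond order of 0.31. For the three bonds drawn double on the right of the board we write down S7-C8 with a bond order of 1.52, C6-C9 with a bond order of 1.57 and C5-C4 with a bond order of 1.49. The two bonds drawn double on the left of the board stand as C9-C5 with a bond order of 1.32 and C4-C8 with a bond order of 1.30.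

How far has the breaking bond come on its way? S7-C6 has made 73% of its change in bond order. The blind forecast that the transition state would be central does not hold: this is a late transition state.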